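Take the five-membered ring on the left of this drawing: `COc1ccccc1[C:3]1=[CH:7][CH:9]=[CH:5][C@:2]1(C)[CH:4]=O>>COc1ccccc1[C:3]1=[C:2](C)[C@@H:5]([CH:4]=O)[CH:9]=[CH:7]1`. What sits where? C2 is the ring carbon with two substituents, a methyl group and a formyl group whose carbon is C4. Its neighbour C3 carries the methoxyphenyl group, and its other neighbour C5 carries a hydrogen. Now follow C4 to the right-hand side, where the formyl group sits on C5 and the methyl group stays on C2. So C4-C2 breaks and C4-C5 forms. Inside the ring, C2-C3 rises to a double bond, C9-C7 rises to a double bond, C5-C9 drops to a single bond and C7-C3 drops to a single bond.

The step drawn here, read from left to right, is a [1,5]-sigmatropic shift of an acyl group around a cyclopentadiene ring.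

You now have one saddle point in front of you, and here is the question for today: what number do you call its barrier? How high is it, and how far does it move when the settings change? Settle the terms first: the level is ωB97M-V/def2-TZVP//B3LYP-D3(BJ)/def2-SVP in the gas phase and the energies are given in electronic energy, unless something else is named; a barrier is counted from the reactant at its lowest located minimum. For this shift of the formyl group, the calculation finds a barrier in electronic energy above the reactant at its lowest located minimum at ωB97M-V/def2-TZVP//B3LYP-D3(BJ)/def2-SVP in the gas phase that comes to 15.1 kcal/mol.

Is that the one number you may quote? Keep the optimised structures as they are and recompute their energies with other methods. With the saddle point and the minima on both sides kept as optimised at B3LYP-D3(BJ)/def2-SVP, the barrier in electronic energy above the reactant at its lowest located minimum in the gas phase comes to 15.4 kcal/mol at B3LYP-D3(BJ)/def2-SVP, 15.2 kcal/mol at ωB97X-D/6-311+G(d,p), 15.5 kcal/mol at ωB97X-D/def2-SVP, 14.5 kcal/mol at ωB97X-D/def2-TZVP and 15.1 kcal/mol at ωB97M-V/def2-TZVP.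

How far does each of those lie from the value of the method that made the geometries? Take them one at a time. Going from B3LYP-D3(BJ)/def2-SVP to ωB97X-D/def2-SVP//B3LYP-D3(BJ)/def2-SVP, in electronic energy in the gas phase, moves the barrier, counted from the reactant at its lowest located minimum, by 0.1 kcal/mol, which counts as about the same. Next, going from B3LYP-D3(BJ)/def2-SVP to ωB97X-D/6-311+G(d,p)//B3LYP-D3(BJ)/def2-SVP, in electronic energy in the gas phase, moves the barrier, counted from the reactant at its lowest located minimum, by 0.2 kcal/mol, which counts as about the same. And for the remaining comparison, going from B3LYP-D3(BJ)/def2-SVP to ωB97X-D/def2-TZVP//B3LYP-D3(BJ)/def2-SVP, in electronic energy in the gas phase, moves the barrier, counted from the reactant at its lowest located minimum, by 0.9 kcal/mol, which counts as about the same.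

What about the surroundings of the molecule? You have two continuum models and two solvents, which makes four further comparisons. Going from the gas phase to a conductor-like polarizable continuum model of acetonitrile at B3LYP-D3(BJ)/def2-SVP, in electronic energy, moves the barrier, counted from the reactant at its lowest located minimum, by 0.2 kcal/mol, which counts as about the same, and going from the gas phase to the SMD (solvation model based on density) continuum model of acetonitrile at B3LYP-D3(BJ)/def2-SVP, in electronic energy, moves the barrier, counted from the reactant at its lowest located minimum, by 0.1 kcal/mol, which counts as about the same. For the second solvent, going from the gas phase to a conductor-like polarizable continuum model of toluene at B3LYP-D3(BJ)/def2-SVP, in electronic energy, moves the barrier, counted from the reactant at its lowest located minimum, by 0.1 kcal/mol, which counts as about the same, and going from the gas phase to the SMD (solvation model based on density) continuum model of toluene at B3LYP-D3(BJ)/def2-SVP, in electronic energy, moves the barrier, counted from the reactant at its lowest located minimum, by 0.2 kcal/mol, which counts as about the same.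

And where does the step lead, once the formyl group has arrived on its new carbon? The path ends with a reaction energy in electronic energy between the minima at the two ends of the path at ωB97M-V/def2-TZVP//B3LYP-D3(BJ)/def2-SVP in the gas phase that comes to 1.3 kcal/mol. The calculation also has a reaction energy in electronic energy between the minima at the two ends of the path at B3LYP-D3(BJ)/def2-SVP in the gas phase that comes to 2.7 kcal/mol.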